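What sits on the reacting atoms in `C[C:9](=[CH2:5])[C-:2](c1ccccc1)[N+:1](C)=[CH2:7]>>C[C:9]1=[C:2](c2ccccc2)[N:1](C)[CH2:7][CH2:5]1`? C2 carries a formal negative charge and a phenyl ring. N1, its neighbour, carries a formal positive charge and a methyl group. C7 is a methylene end, double-bonded to N1. C5 is a second methylene end, double-bonded to C9, and C9 carries a methyl group and is joined to C2. Which bonds have to change in the drawing? C7-C5 forms. C2-C9 rises to a double bond. N1-C7 drops to a single bond. C9-C5 drops to a single bond. The product as drawn holds a five-membered ring.

The step drawn here, read from left to right, is a 1,5-electrocyclisation of a C-vinyl azomethine ylide.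

What has to be known before any barrier is quoted? First, where the structures come from: the saddle point and the minima on both sides were optimised at B3LYP-D3(BJ)/def2-SVP, and every other level is a single point on those geometries. Then the convention: the level is B3LYP-D3(BJ)/def2-SVP in the gas phase, the energies are given in electronic energy and a barrier is counted from the reactant at its lowest located minimum, unless something else is named. Two questions stay open. How far apart do the numbers lie from level to level, and what are the numbers themselves?

Begin with the case where only the basis set changes. In electronic energy in the gas phase, the change from B3LYP-D3(BJ)/def2-SVP to B3LYP-D3(BJ)/def2-TZVP//B3LYP-D3(BJ)/def2-SVP moves the barrier, counted from the reactant at its lowest located minimum, by 0.7 kcal/mol: the two values count as about the same. What happens when the functional changes as well? In electronic energy in the gas phase, the change from B3LYP-D3(BJ)/def2-SVP to PBE0-D3(BJ)/def2-TZVP//B3LYP-D3(BJ)/def2-SVP moves the barrier, counted from the reactant at its lowest located minimum, by 0.3 kcal/mol: the two values count as about the same. Two further levels share a third functional and differ in basis set. In electronic energy in the gas phase, the change from B3LYP-D3(BJ)/def2-SVP to ωB97X-D/6-311+G(d,p)//B3LYP-D3(BJ)/def2-SVP moves the barrier, counted from the reactant at its lowest located minimum, by 0.4 kcal/mol: the two values count as about the same. In electronic energy in the gas phase, the change from B3LYP-D3(BJ)/def2-SVP to ωB97X-D/def2-TZVP//B3LYP-D3(BJ)/def2-SVP moves the barrier, counted from the reactant at its lowest located minimum, by 0.2 kcal/mol: the two values count as about the same.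

A shift leaves open the value it starts from, so a sceptic asks for the values too. The barrier in electronic energy above the reactant at its lowest located minimum in the gas phase, always with the saddle point and the minima on both sides as optimised at B3LYP-D3(BJ)/def2-SVP, comes to 10.6 kcal/mol at B3LYP-D3(BJ)/def2-SVP, 11.3 kcal/mol at B3LYP-D3(BJ)/def2-TZVP, 11.6 kcal/mol at M06-2X/def2-TZVP, 10.3 kcal/mol at PBE0-D3(BJ)/def2-TZVP, 10.2 kcal/mol at ωB97X-D/6-311+G(d,p) and 10.4 kcal/mol at ωB97X-D/def2-TZVP.

One more quantity remains to be checked: how far apart do the two ends of the step lie? The calculation arrives at a reaction energy that comes to -44.1 kcal/mol between the reactant and the product, each at its lowest located minimum, in electronic energy at B3LYP-D3(BJ)/def2-SVP in the gas phase. Beside it stands a reaction energy that comes to -41.3 kcal/mol between the reactant and the product, each at its lowest located minimum, in electronic energy at B3LYP-D3(BJ)/def2-TZVP//B3LYP-D3(BJ)/def2-SVP in the gas phase. Then come a reaction energy that comes to -46.8 kcal/mol between the reactant and the product, each at its lowest located minimum, in electronic energy at M06-2X/def2-TZVP//B3LYP-D3(BJ)/def2-SVP in the gas phase and a reaction energy that comes to -47.8 kcal/mol between the reactant and the product, each at its lowest located minimum, in electronic energy at PBE0-D3(BJ)/def2-TZVP//B3LYP-D3(BJ)/def2-SVP in the gas phase. The series continues with a reaction energy that comes to -50.6 kcal/mol between the reactant and the product, each at its lowest located minimum, in electronic energy at ωB97X-D/6-311+G(d,p)//B3LYP-D3(BJ)/def2-SVP in the gas phase and closes with a reaction energy that comes to -50.2 kcal/mol between the reactant and the product, each at its lowest located minimum, in electronic energy at ωB97X-D/def2-TZVP//B3LYP-D3(BJ)/def2-SVP in the gas phase.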